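What actually changes, bond by bond, when this carbene becomes its alkene?

Start with what the drawing shows, `C[O:7][C:3][CH2:6]c1ccco1>>C[O:7]/[CH:3]=[CH:6]/c1ccco1`: a methoxy group sits on C3 through its oxygen O7, and a furan ring, joined through the carbon beside its ring oxygen, sits on the neighbouring C6.

As drawn, from left to right, this step is a 1,2-shift of hydrogen in a singlet carbene.

On the left stands the carbene, with C3 as the carbene carbon, bearing two bonds, and C6 as a methylene carbon, one of whose two hydrogens is H6. On the right stands an alkene, with the methoxy group and the furan ring drawn trans across its double bond. The new bond on the product side is H6-C3, so C3 now bears a hydrogen that it lacks on the left. The bond that is gone is H6-C6, which leaves C6 with a single hydrogen. C6-C3 rises to a double bond.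

Energies, geometries and harmonic frequencies alike come from B3LYP-D3(BJ)/def2-SVP, gas phase; the class is one in which one molecule becomes another; a reaction energy here is the product side's energy less the reactant side's, taken between the reactant and the product, each at its lowest located minimum; free energies are for ideal gases at 298.15 K, each species at 1 atm. The electronic reaction energy of this step, -56.8 kcal/mol, becomes -54.0 kcal/mol in free energy: the correction amounts to +2.8 kcal/mol. By itself the entropy term is +1.1 kcal/mol: no molecule is gained or lost, so little free motion is traded for vibration or back; the rest of the correction, +1.7 kcal/mol, is zero-point energy and thermal enthalpy. For the 14,077 computed steps of whatever class in which one molecule becomes another, the largest with 26 non-hydrogen atoms, around a median of 0.0 kcal/mol, four in five of the corrections lie from -1.7 kcal/mol to +2.8 kcal/mol; a step of an unknown class can go by its electronic reaction energy alone, give or take 2.8 kcal/mol. In this one class 117 steps are counted: median correction +1.7 kcal/mol, four fifths of them between +0.3 kcal/mol and +2.8 kcal/mol; the step told here stands at the upper end of that range. The class's rule gives a further step's reaction energy in free energy as its electronic reaction energy plus 1.7 kcal/mol, give or take 1.4 kcal/mol, as far as that range reaches from the median; such a margin covers the correction alone and says nothing of how accurate either reaction energy is. On this step the coarser rule adds nothing: -56.8 kcal/mol against -54.0 kcal/mol computed, 2.8 kcal/mol apart, inside the coarser rule's margin of 2.8 kcal/mol. By the class's median, -56.8 kcal/mol plus 1.7 kcal/mol, the estimate for this step is -55.1 kcal/mol: a gap of 1.1 kcal/mol to the computed -54.0 kcal/mol, inside the class's margin of 1.4 kcal/mol; of the two the class's rule lands nearer.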